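`CC(=O)[N-:1]/[N+:9](C)=[N:5]/C(F)F.Br[C:6]#[CH:3]>>CC(=O)[N:1]1[N:9](C)[N:5](C(F)F)[C:6](Br)=[CH:3]1`

`CC(=O)[N-:1]/[N+:9](C)=[N:5]/C(F)F.Cl[C:6]#[CH:3]>>CC(=O)[N:1]1[N:9](C)[N:5](C(F)F)[C:6](Cl)=[CH:3]1`

Taken from left to right as drawn, the one reaction is a 1,3-dipolar cycloaddition of an azimine to an alkyne and so is the other.

Same azimine on the left in the bromo member and in the chloro member: three nitrogens in a row, N1, N9 and N5, with an acetyl group on N1, a methyl group on N9 and a difluoromethyl group on N5. As drawn, N1 carries the negative formal charge, N9 carries the positive one, and N5-N9 is a double bond. The second molecule on the left is an alkyne, with hydrogen on C3 and the halogen on C6. The right-hand side of each reaction holds one molecule: a five-membered ring of N1, N9, N5, C6 and C3, drawn with no formal charges. Two bonds form, N5-C6 and N1-C3. No connection between two atoms is gone. N5-N9 drops to a single bond, and the triple bond C6-C3 drops to a double bond. The one group changed is the halogen: bromine in the bromo member, chlorine in the chloro member. It sits directly on C6, an atom whose bonds change, on both sides: at one end of the triple bond on the left, and on a ring carbon bonded to N5 and C3 on the right.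

Only the medium changes; the reaction energies stay electronic and at B3LYP-D3(BJ)/def2-SVP; two reaction energies within 1.0 kcal/mol of each other are too close to call; otherwise the more negative one is named as the lower; structures are not part of the comparison: reactants and products are the gas-phase ones in both media; one definition serves both members: right-hand side less left-hand side, taken between the separate, relaxed molecules of the two sides. The reaction energies in the gas phase are -74.1 kcal/mol (the bromo member) and -71.0 kcal/mol (the chloro member); the two differ by 3.1 kcal/mol, with the bromo member the lower. In a conductor-like polarizable continuum model of acetonitrile the reaction energy of the bromo member is -70.9 kcal/mol and that of the chloro member -68.0 kcal/mol; the bromo member's reaction energy is the lower of the two, by 2.9 kcal/mol. The difference, the chloro member's reaction energy less the bromo member's, is what a formal exchange would cost or give: the chloro member's reaction forwards together with the bromo member's backwards. As the medium changes, the bromo member's reaction energy shifts by +3.2 kcal/mol, the chloro member's by +3.0 kcal/mol; the difference reads +3.1 kcal/mol in the gas phase and +2.9 kcal/mol in the conductor-like model of acetonitrile and so changes by 0.2 kcal/mol. In this class, where 570 pairs of 377 reactions are counted, the median shift of a reaction energy is 6.7 kcal/mol in size, the median change of a difference 1.4 kcal/mol; eight in ten differences change by 3.1 kcal/mol or less; for the 447 pairs that can be ranked in the gas phase, the ranking in the conductor-like model of acetonitrile is the same in 399, reversed in 4 and too close to call in 44; this pair was itself counted. For a pair of the class that was not counted, take the difference in the conductor-like model of acetonitrile to be its value in the gas phase: within 3.1 kcal/mol of that value eight times out of ten; the ranking is kept in 399 of 447 ranked pairs; the 1.4 kcal/mol of a difference compares with 6.7 kcal/mol for a reaction energy on its own: at least double; the accuracy of the continuum model is not what these counts test. This pair's own difference changes by 0.2 kcal/mol between the two settings, within the rule's 3.1 kcal/mol; the ranking is the same both times: the bromo member lies lower in the gas phase and in the conductor-like model of acetonitrile.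

How often such an estimate holds was counted on some computed cases of the class; for further cases it may hold less often.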